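The bonds to be made in `CC[N:5]=[N+:3]=[N-:4].CN(C)[C:8]#[C:9]C>>CC[n:5]1[n:3][n:4][c:9](C)[c:8]1N(C)C` are N5-C8 and N4-C9, and the drawing breaks none.

As drawn, from left to right, this step is a 1,3-dipolar cycloaddition of an azide to an alkyne.

What is the azide? `CC[N:5]=[N+:3]=[N-:4]` carries an ethyl group on N5, and its chain runs from N5 through the positively charged N3 to the negatively charged N4. The two ends of that chain, N5 and N4, are the atoms that take up new bonds.

What is the alkyne? In `C[C:9]#[C:8]N(C)C`, C8 and C9 are joined by a triple bond. C8 bears a dimethylamino group and C9 a methyl group.

What becomes of the multiple bonds in the two reactants? C8-C9 is drawn triple and both N3-N4 and N3-N5 double, and in the product each of them is a bond of the new ring.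

What is new in `CC[n:5]1[n:3][n:4][c:9](C)[c:8]1N(C)C`? A five-membered ring of three nitrogens and two carbons stands there. It places N5, with its ethyl group, next to C8, with its dimethylamino group, and N4, which bears no substituent, next to C9, with its methyl group.

On geometries from B3LYP-D3(BJ)/def2-SVP throughout: electronic energies in the gas phase, with barriers from the complex of the two partners. 15.9 kcal/mol at B3LYP-D3(BJ)/def2-SVP, 20.9 kcal/mol at ωB97M-V/def2-TZVP: this step's barrier moves by +5.0 kcal/mol between the two. The median move among 93 steps of its class computed alike is +3.9 kcal/mol; eight of ten of those steps lie between +3.0 kcal/mol and +5.0 kcal/mol: this step lies at the upper edge of that span. On a next step computed alike the B3LYP-D3(BJ)/def2-SVP barrier and the class's median together estimate the barrier that ωB97M-V/def2-TZVP would give, allowance 1.1 kcal/mol: for eight of ten or more of the counted steps the allowance was enough. Left as they are, this step's two barriers are 5.0 kcal/mol apart; adding the median gives 19.8 kcal/mol and leaves 1.1 kcal/mol: within the allowance. The 93 steps counted include this step.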